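`C=C[C:8]#[N+:9][O-:6].CC(C)(C)[C:5]#[CH:4]>>C=C[c:8]1[n:9][o:6][c:5](C(C)(C)C)[cH:4]1`

`C=C[C:8]#[N+:9][O-:6].COB(OC)[C:5]#[CH:4]>>C=C[c:8]1[n:9][o:6][c:5](B(OC)OC)[cH:4]1`

The two reactions shown share their class: either one, taken from left to right as drawn, is a 1,3-dipolar cycloaddition of a nitrile oxide to an alkyne.

The same nitrile oxide stands on the left-hand side of both reactions: a vinyl group on C8, then the chain C8, N9, O6, with a formal positive charge on N9 and a formal negative charge on O6. Its partner in both is an alkyne whose two triple-bonded carbons are C4 and C5, with a hydrogen on C4. The right-hand side of each reaction is one neutral molecule, an isoxazole, whose five-membered ring runs O6, N9, C8, C4, C5 and back to O6. That ring has two bonds that the left-hand side lacks, the new bonds C8-C4 and O6-C5. The triple bonds C8-N9 and C4-C5 are gone, and each of these atom pairs remains joined by a ring bond. The formal charges on N9 and O6 are gone as well. The one changed group is the substituent on C5: a tert-butyl group in the tert-butyl member, and a boron bearing two methoxy groups in the dimethoxyboryl member. On the left-hand side it sits directly on the alkyne carbon C5, and on the right-hand side directly on the ring carbon C5, itself bonded to O6 and C4.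

What is compared throughout is the electronic reaction energy at B3LYP-D3(BJ)/def2-SVP; reaction energies are ranked with their signs, the more negative being the lower, and not ranked at 1.0 kcal/mol or less apart; either member's reaction energy is a difference between the separate, relaxed molecules of the two sides: right-hand side less left-hand side; the structures of reactants and products were optimised once, in the gas phase, and both media use them.

Taken in the gas phase, the reaction energy is -82.8 kcal/mol in the tert-butyl member's case and -78.1 kcal/mol in the dimethoxyboryl member's; the two differ by 4.7 kcal/mol, with the tert-butyl member the lower.

In a conductor-like polarizable continuum model of toluene the reaction energy of the tert-butyl member is -82.0 kcal/mol and that of the dimethoxyboryl member -76.7 kcal/mol, so that the tert-butyl member lies 5.3 kcal/mol lower.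

On paper, the dimethoxyboryl member's reaction forwards and the tert-butyl member's backwards add up to an exchange, whose energy is the dimethoxyboryl member's reaction energy less the tert-butyl member's.

On going from the gas phase to the conductor-like model of toluene the reaction energy of the tert-butyl member shifts by +0.8 kcal/mol, the one of the dimethoxyboryl member by +1.4 kcal/mol; the difference reads +4.7 kcal/mol in the gas phase and +5.3 kcal/mol in the conductor-like model of toluene and so changes by 0.6 kcal/mol.

In this class, where 245 pairs of 172 reactions are counted, a pair's difference changes by a median of 0.2 kcal/mol, against 1.2 kcal/mol for a reaction energy alone, both as sizes; in eight pairs out of ten the change is 0.4 kcal/mol or less; 156 pairs can be ranked in the gas phase, and in the conductor-like model of toluene the ranking is unchanged in 147, reversed in none and lost, as too close, in 9; the pairs counted for the class include this pair.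

On a further pair from this class, the difference in the gas phase serves as the estimate in the conductor-like model of toluene, to within 0.4 kcal/mol eight times out of ten; the ranking is kept in 147 of 156 ranked pairs; one reaction energy alone shifts by 1.2 kcal/mol in the median, at least double the 0.2 kcal/mol of a difference; agreement between the two settings is counted; the accuracy of the continuum model is a separate matter.

The rule, applied to this pair, misses by 0.6 kcal/mol, outside the 0.4 kcal/mol allowed; the ranking is the same both times: the tert-butyl member lies lower in the gas phase and in the conductor-like model of toluene.

How often such an estimate holds was counted on some computed cases of the class; for further cases it may hold less often.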